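Student: How high is the barrier when this nitrogen ylide meets ethane, and what does the transition state look like?

Tutor: Let us begin where a forecaster began who had only the drawn structures. The forecaster thought of ethane as a very unreactive partner. It reasoned that the carbon-hydrogen bond to be given up is neither acidic nor polarised. The forecaster argued that the carbon bearing the negative charge would have to act as a base toward that bond while the new carbon-carbon contact was still long. It also expected poor overlap between the vinyl carbon and the approaching carbon of ethane to cost energy. The forecaster concluded that the barrier should be high, even though it thought the products would be much the more stable side. For the geometry, the forecaster pictured the carbon-carbon bond as only partly made, and it pictured the hydrogen transfer as further on, with the hydrogen roughly midway between its two carbons. The forecaster reasoned that the bond breaking in ethane should be advanced before the collapse to products, so it expected a central transition state.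

Now to the structures and the names we need. In the calculation, partner A is `C=[C:2](C)[N@@H+:3]([CH2-:8])C`, which bears C2, N3 and C8, and partner B is `C[CH3:4]`, which bears C4 and H4. As drawn, the whole change is `C[CH3:4].C=[C:2](C)[N@H+:3](C)[CH2-:8]>>C[NH:3][CH3:8].C=[C:2](C)[CH2:4]C`. C8 carries the formal negative charge and stands next to the positively charged N3. The bond C8-H4 forms and C4-C2 forms. The bond C4-H4 breaks and C2-N3 breaks. The products are `CNC` and `C=C(C)CC`.

Start with the hydrogen. The optimised saddle point has C8-H4 measuring 1.27 Å at the transition state, and the partner bond shows C4-H4 measuring 1.63 Å. On that distance to C8, the forecast of 1.35 Å for C8-H4 is 0.08 Å longer than the calculated value and counts as a hit. Even so, the two calculated lengths put the hydrogen further toward C8 than the roughly midway position that the forecaster pictured.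

Next, the two heavy-atom bonds. The same structure shows C4-C2 measuring 3.05 Å and C2-N3 measuring 1.50 Å. The forecast of 2.25 Å for C4-C2 is 0.80 Å shorter than the calculated value.

What moves along the reaction coordinate? The saddle point has a single imaginary frequency of 909i cm-1. Within it, of the stretching of the four forming and breaking bonds in the imaginary mode, C4-H4 makes up 59%, and of the stretching of the four forming and breaking bonds in the imaginary mode, C8-H4 makes up 41%.

Lengths are one measure, and bond orders are another. A word on the convention: the bond orders are of Wiberg's kind, in the IAO basis and the charges are IAO charges, at B3LYP-D3(BJ)/def2-SVP. By that measure, C8-H4 stands at 62% of its change in bond order at the transition state, and C4-H4 stands at 64% of its change in bond order. For the heavy atoms, C4-C2 stands at 7% of its change in bond order, and C2-N3 stands at 3% of its change in bond order. Over all of them, the four forming and breaking bonds have made 34% of their change in bond order on average. As to where the saddle point lies on the path, the blind forecast that the transition state would be central does not hold: this is an early transition state.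

Charge also moves between the two molecules: partner A has given up 0.39 e of charge at the transition state.

Finally the energies, and here the convention comes once: unless something else is named, an energy here is an electronic energy at ωB97M-V/def2-TZVP on geometries from B3LYP-D3(BJ)/def2-SVP in the gas phase, and a barrier is counted from the complex of the two partners. Across the whole step the calculation finds a reaction energy of -63.6 kcal/mol in electronic energy between the minima at the two ends of the path at ωB97M-V/def2-TZVP//B3LYP-D3(BJ)/def2-SVP in the gas phase. The climb to the saddle point comes out as a barrier in electronic energy above the complex of the two partners at ωB97M-V/def2-TZVP//B3LYP-D3(BJ)/def2-SVP in the gas phase that comes to 37.4 kcal/mol. Against that number, the blind forecast of 42.0 kcal/mol for the barrier in electronic energy above the complex of the two partners at ωB97M-V/def2-TZVP//B3LYP-D3(BJ)/def2-SVP in the gas phase lies 4.6 kcal/mol over the calculated value.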